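On seeing `COC[CH2:9][OH:5].C[C:6](CF)=[O:7]>>COC[CH:9]=[O:5].C[C@@H:6](CF)[OH:7]`, the forecaster pictured one cyclic shift of two hydrogens. The step drawn here, read from left to right, is an uncatalysed transfer of two hydrogens from an alcohol to a carbonyl group. Partner A is `COC[CH2:9][OH:5]`, which bears H9, O5, H5 and C9, and partner B is `C[C:6](=[O:7])CF`, which bears C6 and O7. As drawn, H9-C9 and O5-H5 break while H9-C6 and H5-O7 form; C9-O5 rises to a double bond and C6-O7 drops to a single bond. C6 carries a methyl group and a fluoromethyl group, and C9 carries a methoxymethyl group.

The forecaster reasoned that both transfers would run in one motion with no ionic intermediate. With no acid, base or metal present, nothing should polarize the carbonyl group. The forecaster argued that a carbon-hydrogen bond would have to stretch before the new one gained strength. The encounter of two molecules should also carry an entropy penalty in the free-energy count. The fluoromethyl group on C6 should make C6 a better hydride acceptor and, the forecaster mistakenly thought, O7 a slightly better proton acceptor, though this electron-withdrawing group in fact makes O7 less basic; the forecaster expected the group to help a little. The exchange should be close to thermoneutral, so the transition state should be central. The forecaster expected H5 to be shared by O5 and O7 and to stay a bit closer to O5. Both oxygen-hydrogen distances should be stretched. The forecaster inferred a figure for the free-energy barrier from these costs and this help.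

Each of these claims needs its own test, and the geometry comes before any energy. Where does H5 stand? Partner A begins from O5-H5 at 0.97 Å at the reactant end of the path, and the optimised structure has O5-H5 at 1.20 Å at the transition state. The forecast of 1.15 Å for O5-H5 was 0.05 Å too short, which counts as a hit. What of the oxygen that receives it? For O7 the reference is H5-O7 at 0.97 Å at the product end of the path, against H5-O7 at 1.19 Å at the transition state. The forecast of 1.25 Å for H5-O7 was 0.06 Å too long, which counts as a hit. The other moving hydrogen also has to be located. H9 stands between C9 and C6 with H9-C9 at 1.33 Å and H9-C6 at 1.34 Å.

What scale can place these bonds on the path? By bond order is meant the Wiberg bond order in the IAO basis, by charge the IAO charge, at B3LYP-D3(BJ)/def2-SVP. On the forming side, the bond order of H9-C6 at the transition state, 0.44, and that of H5-O7, 0.44, are about the same. On the breaking side, the bond order of H9-C9 at the transition state, 0.47, and that of O5-H5, 0.43, are about the same. The two carbon-oxygen bonds have to be checked as well, and the structure has C9-O5 with a bond order of 1.31 at the transition state and C6-O7 with a bond order of 1.28. Can these values be brought onto one measure of progress? The four forming and breaking bonds have made 49% of their change in bond order on average, and the calculation adds a synchronicity of 0.99 at the transition state. The blind forecast that the transition state would be central holds: the transition state is central.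

Has charge moved between the partners at this point? Partner A has given up 0.20 e of charge at the transition state, and partner B has taken up 0.20 e of charge at the transition state. How do the frontier orbitals of the pair compare? The gap from the HOMO of partner B to the LUMO of partner A at B3LYP-D3(BJ)/def2-SVP, 8.6 eV, is larger than the gap from the HOMO of partner A to the LUMO of partner B at B3LYP-D3(BJ)/def2-SVP, 6.4 eV.

What remains to be known is the price of reaching this structure. Here the level is B3LYP-D3(BJ)/def2-TZVP//B3LYP-D3(BJ)/def2-SVP in the gas phase, energies are told in free energy (low modes after Grimme, 1 M) and a barrier is measured from the separated molecules, save where something else is named. How is the cost of bending the two molecules shared between them? The electronic distortion energy of partner A at B3LYP-D3(BJ)/def2-SVP in the gas phase, 51.4 kcal/mol, is larger than that of partner B, 17.1 kcal/mol. Against that stands an electronic interaction energy of -46.5 kcal/mol between the two distorted partners at the transition state at B3LYP-D3(BJ)/def2-SVP in the gas phase. Do these terms close the account? The 51.4 kcal/mol of electronic energy to distort partner A, the 17.1 kcal/mol of electronic energy to distort partner B and the electronic interaction energy of -46.5 kcal/mol between them add up to the barrier of 22.0 kcal/mol in electronic energy above the separated molecules at B3LYP-D3(BJ)/def2-SVP in the gas phase. How high, then, is the barrier that the forecast addressed? The calculation gives a 36.6 kcal/mol barrier in free energy (low modes after Grimme, 1 M) above the separated molecules at B3LYP-D3(BJ)/def2-TZVP//B3LYP-D3(BJ)/def2-SVP in the gas phase. The blind forecast of 42.0 kcal/mol for the barrier in free energy (low modes after Grimme, 1 M) above the separated molecules at B3LYP-D3(BJ)/def2-TZVP//B3LYP-D3(BJ)/def2-SVP in the gas phase was 5.4 kcal/mol too high.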